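The structures in `O=[C:4]=[C:8](F)F.CC(C)(Br)[C:9]#[CH:7]>>CC(C)(Br)[C:9]1=[CH:7][C:8](F)(F)[C:4]1=O` place two fluorine atoms on C8 and the oxygen on C4, while C7 carries one hydrogen and C9 carries a carbon bearing bromine and two methyl groups. The step drawn here, read from left to right, is a [2+2] cycloaddition of a ketene with an alkyne to a cyclobutenone. Partner A is `O=[C:4]=[C:8](F)F`, which bears C4 and C8, and partner B is `[CH:7]#[C:9]C(C)(C)Br`, which bears C7 and C9. Two bonds form: C8-C7 and C4-C9. C8-C4 drops to a single bond, and C9-C7 is drawn triple on the left and double on the right. The product holds a four-membered ring. Do the two new bonds grow in step, or does one of them come first? Which partner gives electrons to the other? What does it cost to bend each partner into shape, and how high is the barrier?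

In the calculation, the saddle point has lengths of 2.67 Å for C8-C7 and 1.94 Å for C4-C9 at the transition state. For scale, the path ends with C8-C7 measuring 1.52 Å at the product end of the path and C4-C9 measuring 1.51 Å. How far has each bond come? Charges are IAO charges and bond orders are Wiberg bond orders in the IAO basis, at B3LYP-D3(BJ)/def2-SVP. The optimised saddle point carries C8-C7 with a bond order of 0.10 at the transition state and C4-C9 with a bond order of 0.34. Along the path C4-C9 changes before C8-C7. Put as progress, C8-C7 has made 10% of its change in bond order at the transition state, and C4-C9 has made 34% of its change in bond order. Where does this point lie between the two ends? The path has a single stage, and this is an early transition state.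

Now the flow of charge between the two molecules. Partner B has given up 0.23 e of charge at the transition state, and partner A has taken up 0.23 e of charge at the transition state. At C7, the computed charge is -0.21 e on C7 at the reactant end of the path and -0.12 e on C7 at the transition state. Among the frontier orbitals, the gap from the HOMO of partner A to the LUMO of partner B at B3LYP-D3(BJ)/def2-SVP, 5.6 eV, is larger than the gap from the HOMO of partner B to the LUMO of partner A at B3LYP-D3(BJ)/def2-SVP, 4.5 eV.

Energies come next, and unless something else is named, barriers are counted from the separated molecules and given in electronic energy, in the gas phase, at ωB97M-V/def2-TZVP//B3LYP-D3(BJ)/def2-SVP. What do bending and contact contribute? The 17.1 kcal/mol of electronic energy to distort partner A, the 3.4 kcal/mol of electronic energy to distort partner B and the electronic interaction energy of -17.5 kcal/mol between them add up to the barrier of 3.0 kcal/mol in electronic energy above the separated molecules at B3LYP-D3(BJ)/def2-SVP in the gas phase. How high is the barrier at the reference treatment? The calculation gives a 7.4 kcal/mol barrier at ωB97M-V/def2-TZVP//B3LYP-D3(BJ)/def2-SVP in the gas phase, in electronic energy, above the separated molecules. Where does the step end? The two sides of the reaction are separated by a -75.5 kcal/mol reaction energy at ωB97M-V/def2-TZVP//B3LYP-D3(BJ)/def2-SVP in the gas phase, in electronic energy, between the separate, relaxed molecules of the two sides.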